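`C=[C:4]1[O:3][CH2:8][C@@H:9]1C`

What does this small ring do when it comes apart, and how far does its barrier depend on the kind of calculation used? Let us begin with the groups on the ring: the reactant carries a methylene group double-bonded to C4 and a methyl group on C9, as the drawing has it: `C=[C:4]1[O:3][CH2:8][C@@H:9]1C>>C=[C:4]=[CH:9]C.[O:3]=[CH2:8]`. Sorted by what happens to the bonds, this step stands with steps that start from one molecule, from two public data sets, recomputed alike, in which likewise a carbon-carbon bond breaks, a carbon-oxygen bond breaks, a carbon-carbon single bond becomes a double bond and a carbon-oxygen single bond becomes a double bond. Of a structure only the changing bonds, and which of them have an atom in common, decide on membership; 9 non-hydrogen atoms is the largest member's size. Now take the reactant atom by atom. It is a four-membered ring of C4, O3, C8 and C9, closed through one oxygen, O3, which is bonded to C4 and to C8. C4 bears no hydrogen, C8 is a ring methylene carbon, and C9 bears one hydrogen beside its methyl group and is the stereocentre of the molecule. Two bonds break, and they share no atom: C9-C8 breaks on one side of the ring, and C4-O3 breaks on the opposite side. One molecule becomes two. C9-C4 rises to a double bond: C4, now double-bonded to both of its carbon neighbours, is the central carbon of an allene, with C9 at one end of it. C8-O3 rises to a double bond, the carbonyl group of formaldehyde, in which C8 bears two hydrogens. On geometries from B3LYP-D3(BJ)/def2-SVP throughout: electronic energies in the gas phase, with barriers from the minimum at the reactant end of the path. Between B3LYP/def2-SVP and B3LYP-D3(BJ)/def2-SVP this step's barrier moves by -0.6 kcal/mol: from 79.7 kcal/mol to 79.1 kcal/mol. Of its class 99 steps are computed alike: for them that move has a median of -0.5 kcal/mol, and eight of ten lie between -0.8 kcal/mol and -0.2 kcal/mol: this step lies inside that span. For a next step of this class computed alike: add the class's median to the barrier at B3LYP/def2-SVP and allow for 0.3 kcal/mol: in eight of ten or more of these steps the sum lay that near the barrier at B3LYP-D3(BJ)/def2-SVP. With nothing added this step's barriers at B3LYP/def2-SVP and at B3LYP-D3(BJ)/def2-SVP lie 0.6 kcal/mol apart; the class's median added gives a sum of 79.2 kcal/mol, 0.1 kcal/mol away: within the allowance. This step is itself among the 99 steps counted.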